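`F[C:4]([CH:5]=[CH2:2])=[CH2:8].O=C(C(F)(F)F)[CH:1]=[CH2:7]>>O=C(C(F)(F)F)[C@H:1]1[CH2:8][C:4](F)=[CH:5][CH2:2][CH2:7]1`

`C[C:4]([CH:5]=[CH2:2])=[CH2:8].O=C(C(F)(F)F)[CH:1]=[CH2:7]>>C[C:4]1=[CH:5][CH2:2][CH2:7][C@@H:1](C(=O)C(F)(F)F)[CH2:8]1`

The pair shown is made of two reactions of a single class: from left to right as drawn, a Diels-Alder reaction each time.

The fluoro member carries a fluorine atom on C4 where the methyl member carries a methyl group, and this is the single change between the two structures. The left-hand side of each reaction holds two separate molecules. One is an open chain of four carbons, C8, C4, C5 and C2, with the double bonds C4-C8 and C2-C5. The other has the double bond C7-C1, in which C7 is a methylene end and C1 bears the trifluoroacetyl group. The right-hand side of each reaction holds one molecule, a six-membered ring that runs C1, C8, C4, C5, C2, C7 and back to C1. Two bonds are new there, C2-C7 and C8-C1, and they join the ends of the chain to the two carbons of the other molecule. C4-C8, C2-C5 and C7-C1 each drop to a single bond, and C5-C4 rises to a double bond. On both sides the changed group sits on C4, itself an atom whose bonds change, as an end of C4-C8 and of C5-C4. It sits next to C8, one end of the new bond C8-C1, and further off from C2-C7.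

Reactants and products keep the structures optimised at B3LYP-D3(BJ)/def2-SVP, at whichever level their energy is computed; gas phase and electronic energy are common to the four reaction energies; either member's reaction energy is a difference between the separate, relaxed molecules of the two sides: right-hand side less left-hand side; two reaction energies within 1.0 kcal/mol of each other are too close to call; otherwise the more negative one is named as the lower. At B3LYP-D3(BJ)/def2-SVP, -46.3 kcal/mol is computed as the reaction energy of the fluoro member, -47.5 kcal/mol as that of the methyl member; the difference comes to 1.2 kcal/mol, and the lower value belongs to the methyl member. At B3LYP-D3(BJ)/def2-TZVP the fluoro member shows a reaction energy of -38.3 kcal/mol, the methyl member one of -38.5 kcal/mol: too close to call, the difference being 0.2 kcal/mol. Subtracting the fluoro member's reaction energy from the methyl member's gives the energy of a formal exchange: the methyl member's reaction forwards, the fluoro member's backwards. From B3LYP-D3(BJ)/def2-SVP to B3LYP-D3(BJ)/def2-TZVP, +8.0 kcal/mol is the shift of the fluoro member's reaction energy and +9.0 kcal/mol that of the methyl member's: the difference goes from -1.2 kcal/mol to -0.2 kcal/mol, a change of 1.0 kcal/mol. The count for this class covers 3,580 pairs built from 3,825 reactions: a pair's difference changes by a median of 0.4 kcal/mol, against 7.7 kcal/mol for a reaction energy alone, both as sizes; in eight pairs out of ten the change is 0.9 kcal/mol or less; a lower member can be named at B3LYP-D3(BJ)/def2-SVP in 2,304 pairs: at B3LYP-D3(BJ)/def2-TZVP the same member is lower in 2,049, the other in 27, and the call is too close in 228; this pair is part of that count. For a pair of the class that was not counted, take the difference at B3LYP-D3(BJ)/def2-TZVP to be its value at B3LYP-D3(BJ)/def2-SVP: within 0.9 kcal/mol of that value eight times out of ten; the lower member stays the lower in 2,049 of 2,304 pairs that can be ranked; the 0.4 kcal/mol of a difference compares with 7.7 kcal/mol for a reaction energy on its own: at least double; the accuracy of either level is not what these counts test. For this pair the rule is off by 1.0 kcal/mol, a miss outside the 0.9 kcal/mol that covers eight pairs in ten; at B3LYP-D3(BJ)/def2-SVP the lower reaction energy belongs to the methyl member; at B3LYP-D3(BJ)/def2-TZVP the call is too close.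

How often such an estimate holds was counted on some computed cases of the class; for further cases it may hold less often.

B3LYP-D3(BJ)/def2-TZVP puts the reaction energies too high: on the same geometries ωB97M-V/def2-TZVP gives -46.7 kcal/mol for the fluoro member and -47.2 kcal/mol for the methyl member.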